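`O=[C:6]=[CH:1]F.C1CCC(C[CH:3]=[O:2])C1`

On C1 of the ketene `O=[C:6]=[CH:1]F` sit a fluorine and a hydrogen, and C6 next to it carries the ketene oxygen. On C3 of the aldehyde `[O:2]=[CH:3]CC1CCCC1` sit a hydrogen and a methylene group that leads on to a cyclopentane ring, and O2 is the carbonyl oxygen. Two bonds form, C1-C3 and C6-O2. C1-C6 drops to a single bond, and C3-O2 drops to a single bond. The product `O=C1O[C@@H](CC2CCCC2)[C@@H]1F` holds a four-membered ring.

What would the structures lead one to expect for the climb? The forecaster pictured a concerted but asynchronous step. It reasoned that O2 would engage the electrophilic C6 ahead of the closing of C1-C3. The forecaster argued that the fluorine on C1 should ease the step by stabilizing negative charge on that carbon. It also expected some electronic reluctance at C1-C3. The aldehyde was thought to be only a moderate partner at both of its reacting atoms.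

And the energy of the whole change? The forecaster reasoned that two pi bonds would give way to two sigma bonds, and it expected the four-membered ring to pay back part of that gain. The fluorine was thought to alter that balance only slightly.

How high is the barrier? Unless something else is named, an energy here is an electronic energy at ωB97M-V/def2-TZVP on geometries from B3LYP-D3(BJ)/def2-SVP in the gas phase, and a barrier is counted from the complex of the two partners. Here the calculation places the saddle point at a barrier of 17.2 kcal/mol in electronic energy above the complex of the two partners at ωB97M-V/def2-TZVP//B3LYP-D3(BJ)/def2-SVP in the gas phase. The blind forecast of 22.0 kcal/mol for the barrier in electronic energy above the complex of the two partners at ωB97M-V/def2-TZVP//B3LYP-D3(BJ)/def2-SVP in the gas phase was 4.8 kcal/mol too high.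

What happens when the kind of energy changes? Zero-point energy is the vibrational energy that a molecule keeps even at absolute zero. With it counted in, the saddle point stands at a barrier of 17.9 kcal/mol in electronic energy with zero-point energy above the complex of the two partners at ωB97M-V/def2-TZVP//B3LYP-D3(BJ)/def2-SVP in the gas phase. As an enthalpy, the same saddle point comes out with a barrier of 16.8 kcal/mol in enthalpy above the complex of the two partners at ωB97M-V/def2-TZVP//B3LYP-D3(BJ)/def2-SVP in the gas phase. Going from electronic energy to enthalpy at B3LYP-D3(BJ)/def2-SVP in the gas phase moves the barrier, counted from the complex of the two partners, by 0.4 kcal/mol, which counts as about the same.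

The next kind is free energy, with every mode treated as harmonic, and there the step has a barrier of 20.1 kcal/mol in free energy (harmonic, 1 atm) above the complex of the two partners at ωB97M-V/def2-TZVP//B3LYP-D3(BJ)/def2-SVP in the gas phase. Going from electronic energy to free energy (harmonic, 1 atm) at B3LYP-D3(BJ)/def2-SVP in the gas phase raises the barrier, counted from the complex of the two partners, by 2.9 kcal/mol.

What do the low modes do? Treated after Grimme, they give a barrier of 19.4 kcal/mol in free energy (low modes after Grimme, 1 atm) above the complex of the two partners at ωB97M-V/def2-TZVP//B3LYP-D3(BJ)/def2-SVP in the gas phase.

And the standard state? Under the other standard state the harmonic treatment gives a barrier of 20.1 kcal/mol in free energy (harmonic, 1 M) above the complex of the two partners at ωB97M-V/def2-TZVP//B3LYP-D3(BJ)/def2-SVP in the gas phase. The treatment after Grimme gives a barrier of 19.4 kcal/mol in free energy (low modes after Grimme, 1 M) above the complex of the two partners at ωB97M-V/def2-TZVP//B3LYP-D3(BJ)/def2-SVP in the gas phase.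

What remains is the whole step, from one end of the path to the other. It comes with a reaction energy in electronic energy between the minima at the two ends of the path at ωB97M-V/def2-TZVP//B3LYP-D3(BJ)/def2-SVP in the gas phase that comes to -39.3 kcal/mol. The blind forecast of -26.0 kcal/mol for the reaction energy in electronic energy between the minima at the two ends of the path at ωB97M-V/def2-TZVP//B3LYP-D3(BJ)/def2-SVP in the gas phase was 13.3 kcal/mol too high.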